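Read from the boron end, the drawing shows which groups sit at the reacting atoms: `CO[B:8](OC)[CH2:5]/[CH:7]=[CH:6]/c1cc(F)cc(F)c1>>CO[B:8](OC)[C@@H:6](c1cc(F)cc(F)c1)[CH:7]=[CH2:5]`. As drawn, from left to right, this step is a 1,3-borotropic shift of an allylboron compound.

On the left, B8 carries two methoxy groups, each bound through oxygen, and one carbon, the methylene C5. C5 bears two hydrogens and is joined to C7. C7 bears one hydrogen and stands in a double bond to C6. That double bond is drawn trans, with C5 at one end and the aryl ring at the other. C6 bears one hydrogen and the aryl group, a benzene ring with two fluorine atoms, each meta to the ring carbon joined to C6. Both ring positions ortho to that carbon carry hydrogen. The reactant has no stereocentre, and B8 has three bonds.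

The two structures are isomers, and no other molecule takes part. The changes are confined to boron and the three-carbon chain. B8-C6 forms, and B8-C5 breaks. Within the chain, C5-C7 rises to a double bond and C7-C6 drops to a single bond. The methoxy groups stay on B8, and the aryl ring stays on C6.

In the product, `[CH2:5]=[CH:7][C@@H:6]([B:8](OC)OC)c1cc(F)cc(F)c1`, C5 is the methylene end of a new terminal alkene. C6 now bears boron, the aryl ring, C7 and one hydrogen. It is a stereocentre, drawn as a single configuration.

Barriers from the reactant at its lowest located minimum, in electronic energy, in the gas phase, on geometries optimised at B3LYP-D3(BJ)/def2-SVP. This step's barrier is 46.7 kcal/mol at B3LYP/def2-SVP and 43.0 kcal/mol at B3LYP-D3(BJ)/def2-SVP: it moves by -3.7 kcal/mol. Its class, 47 steps computed alike, has a median of -2.5 kcal/mol for that change, with eight of ten from -3.0 kcal/mol to -1.5 kcal/mol: this step lies under the lower end of that span. In eight of ten or more of these steps the class's median, added to the barrier at B3LYP/def2-SVP, gave the barrier at B3LYP-D3(BJ)/def2-SVP to within 1.0 kcal/mol: on a next step of the class computed alike allow for that much. Tried on this step: 44.2 kcal/mol expected, 43.0 kcal/mol found at B3LYP-D3(BJ)/def2-SVP: off by 1.2 kcal/mol, outside the allowance.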